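`C[C:3]#[N+:1][S-:6].C[C:5](c1cccnc1)=[CH2:8]`

The alkene stays the same in both reactions: `C=C(C)c1cccnc1`. The chain of C3, N1 and S6 stays as well, and both reactions make and change the same bonds. I write the step out once, for the methyl member: `C[C:3]#[N+:1][S-:6].C[C:5](c1cccnc1)=[CH2:8]>>C[C:3]1=[N:1][S:6][C@:5](C)(c2cccnc2)[CH2:8]1`. Two bonds form, C3-C8 and S6-C5. C3-N1 goes from triple to double, and C8-C5 drops to a single bond. The drawn product, `CC1=NS[C@](C)(c2cccnc2)C1`, holds a five-membered ring.

One thing differs. The methyl group on C3 becomes a trifluoromethyl group, and `FC(F)(F)[C:3]#[N+:1][S-:6]` takes the place of `C[C:3]#[N+:1][S-:6]`. C3 gains a bond in this step, C3-C8. The change therefore sits directly on a reacting atom. S6 stands two bonds from C3, through N1. I have four questions now. What happens to the barrier? Which of the two new bonds responds at the transition state? How evenly do they form? Where does the step end?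

I take the barrier now. What follows is electronic energy at ωB97M-V/def2-TZVP on geometries from B3LYP-D3(BJ)/def2-SVP in the gas phase wherever nothing else is named, with each barrier counted from the separated molecules. In the calculation, going from the methyl member to the trifluoromethyl member lowers the barrier in electronic energy above the separated molecules at ωB97M-V/def2-TZVP//B3LYP-D3(BJ)/def2-SVP in the gas phase by 5.5 kcal/mol, from 9.9 kcal/mol to 4.4 kcal/mol. I also want this pair from the method behind the geometries. Computed there, the barrier in electronic energy above the separated molecules at B3LYP-D3(BJ)/def2-SVP in the gas phase for the trifluoromethyl member, -2.2 kcal/mol, is lower than that for the methyl member, 3.7 kcal/mol.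

Now I put the two transition states side by side. The bond orders are of Wiberg's kind, in the IAO basis, at B3LYP-D3(BJ)/def2-SVP. I begin with C3-C8, the new bond on the changed atom, and I read S6-C5 off in the same look. The methyl member shows C3-C8 at 2.18 Å and S6-C5 at 2.94 Å at the transition state of the methyl member. The trifluoromethyl member shows C3-C8 at 2.20 Å and S6-C5 at 3.24 Å at the transition state of the trifluoromethyl member. Here is the finding for the bond on C3 and for overall progress: the two members are about the same in the C3-C8 distance and the mean share of their change in bond order that the two forming bonds have made, all at the transition state.

That leaves the other new bond. I compare S6-C5 directly, and S6-C5 at the transition state of the methyl member, 2.94 Å, is shorter than that bond at the transition state of the trifluoromethyl member, 3.24 Å.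

How evenly do the two new bonds form? On this measure, the synchronicity at the transition state of the trifluoromethyl member, 0.72, is smaller than that at the transition state of the methyl member, 0.80.

Where do these saddle points stand on the path? For both, the transition state is early in both members.

Next I go to the end of the step, the closed ring in each case. For the two products, the reaction energy in electronic energy between the separate, relaxed molecules of the two sides at ωB97M-V/def2-TZVP//B3LYP-D3(BJ)/def2-SVP in the gas phase for the trifluoromethyl member, -59.5 kcal/mol, is lower than that for the methyl member, -48.0 kcal/mol.

One question remains. How does the S6-C5 distance at the transition state go with the barrier in this pair?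

In this pair the lower barrier in electronic energy above the separated molecules at ωB97M-V/def2-TZVP//B3LYP-D3(BJ)/def2-SVP in the gas phase goes with the longer S6-C5 distance at the transition state.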